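The bonds to be made and broken carry their atom labels in the reaction as drawn: `CC(C)(C)OC[CH:4]=[O+:6][BH3-:8]>>CC(C)(C)OC[CH2:4][O:6][BH2:8]`. As drawn, from left to right, this step is a hydride shift from boron to carbon in the Lewis adduct of a borane and a carbonyl compound. H8-C4 has to form and B8-H8 has to break, and C4-O6 drops to a single bond. The reactant is a neutral molecule with two formal charges: O6 bears the positive charge and B8 the negative one. O6 is double-bonded to C4 and singly bonded to B8, which carries three hydrogens, H8 among them. C4 holds one hydrogen and a methylene group, and that methylene is attached to an ether oxygen whose other partner is a carbon with three methyl groups. In the product, C4 is a methylene carbon holding the former H8 and its original hydrogen, and O6 links C4 to B8. B8 carries two hydrogens, and neither B8 nor O6 bears a formal charge. A solvent model enters by single points alone, on the geometries optimised in the gas phase; the barriers told here are electronic energies, all at B3LYP-D3(BJ)/def2-SVP; barriers are heights above the reactant at its lowest located minimum. For this step the calculation gives a barrier of 15.5 kcal/mol in the gas phase and of 18.5 kcal/mol in a conductor-like polarizable continuum model of acetonitrile, a shift of +3.0 kcal/mol with the change of medium. Looking at all 257 counted steps of this class, the same change of medium shifts the barrier by +2.8 kcal/mol in the median, and by +2.0 kcal/mol to +3.4 kcal/mol in eight of ten; this step belongs to those counted and lies within that span. With a further step of the class in view, its barrier in the gas phase plus 2.8 kcal/mol stands for the one in the conductor-like model of acetonitrile; the margin on that is 0.8 kcal/mol, the farthest that the span runs from its median; that margin is on the change of medium alone. With this step's own numbers the rule reads 15.5 kcal/mol plus 2.8 kcal/mol, or 18.3 kcal/mol; in the conductor-like model of acetonitrile the calculation finds 18.5 kcal/mol, so that 0.2 kcal/mol lies between the two, inside the margin; the barrier in the gas phase, left as it is, lies 3.0 kcal/mol from the value computed in the conductor-like model of acetonitrile.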